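`CC(C)/[CH:4]=[S+:5]/[O-:8].C/[CH:2]=[CH:6]/C(F)(F)F`

When a trifluoromethoxy group takes the place of the trifluoromethyl group on C6, what at the transition state goes with the barrier?

Both reactions start from the same partner, `CC(C)/[CH:4]=[S+:5]/[O-:8]`, in which C4 carries an isopropyl group and a double bond to S5, and S5 carries O8, with a formal positive charge on S5 and a formal negative charge on O8. The other partner is `C/[CH:2]=[CH:6]/C(F)(F)F` in the trifluoromethyl member and `C/[CH:2]=[CH:6]/OC(F)(F)F` in the trifluoromethoxy member. In both, C2 bears a methyl group and a double bond to C6. The trifluoromethyl member runs as `CC(C)/[CH:4]=[S+:5]/[O-:8].C/[CH:2]=[CH:6]/C(F)(F)F>>CC(C)[C@@H:4]1[S:5][O:8][C@H:6](C(F)(F)F)[C@H:2]1C`. The product ring holds C4, S5, O8, C6 and C2, five atoms in all, and its formal charges are gone. Bonds C4-C2 and O8-C6 form. C4-S5 drops to a single bond, and C2-C6 drops to a single bond. S5-O8 is drawn single on both sides. The one change stands on C6, an atom that gains a bond, and the atom attached to C6 there is carbon in the trifluoromethyl member and oxygen in the trifluoromethoxy member.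

Does this exchange move the barrier, and which way? Does it touch O8-C6, the new bond at that very carbon? Does it reach C4-C2, whose C2 stands next to C6?

Unless something else is named, an energy here is an electronic energy at ωB97M-V/def2-TZVP on geometries from B3LYP-D3(BJ)/def2-SVP in the gas phase, and a barrier is counted from the separated molecules. In the calculation, from the trifluoromethyl member to the trifluoromethoxy member the barrier in electronic energy above the separated molecules at ωB97M-V/def2-TZVP//B3LYP-D3(BJ)/def2-SVP in the gas phase goes down by 3.4 kcal/mol, from 22.4 kcal/mol to 19.0 kcal/mol. For comparison, the barrier in electronic energy above the separated molecules at B3LYP-D3(BJ)/def2-SVP in the gas phase for the trifluoromethoxy member, 7.6 kcal/mol, is lower than that for the trifluoromethyl member, 10.5 kcal/mol.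

Now the transition states, one member beside the other, with the reacting atoms in a ring of five atoms and exo in both. Endo and exo go by the alkene's methyl group here, and not by its trifluoromethyl or ether group. The bond orders are of Wiberg's kind, in the IAO basis, at B3LYP-D3(BJ)/def2-SVP. Along the path, the transition state is early in both members. The bond to take up next is O8-C6, which ends on the carbon with the group. In the optimised structures, O8-C6 at the transition state of the trifluoromethoxy member, 2.21 Å, is longer than that bond at the transition state of the trifluoromethyl member, 2.13 Å. Then C4-C2, at the neighbouring carbon, is the bond to read. The trifluoromethyl member has C4-C2 at 2.21 Å and O8-C6 at 2.13 Å at the transition state of the trifluoromethyl member; the trifluoromethoxy member has C4-C2 at 2.20 Å and O8-C6 at 2.21 Å at the transition state of the trifluoromethoxy member. Set side by side, the two members are about the same in the C4-C2 distance and the mean share of their change in bond order that the two forming bonds have made, all at the transition state.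

How evenly do the two new bonds change in each member? As a measure of that, the synchronicity at the transition state of the trifluoromethyl member, 0.91, is larger than that at the transition state of the trifluoromethoxy member, 0.81. Where does each step end? Computed for the finished ring, the reaction energy in electronic energy between the separate, relaxed molecules of the two sides at ωB97M-V/def2-TZVP//B3LYP-D3(BJ)/def2-SVP in the gas phase for the trifluoromethyl member, -35.2 kcal/mol, is higher than that for the trifluoromethoxy member, -41.7 kcal/mol.

Does the O8-C6 distance at the transition state go along with the barrier here?

In this pair the lower barrier in electronic energy above the separated molecules at ωB97M-V/def2-TZVP//B3LYP-D3(BJ)/def2-SVP in the gas phase goes with the longer O8-C6 distance at the transition state.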